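`[CH2:8]=[NH+:9][CH2-:3].FC(F)C[C:1]#[CH:4]`

You have the drawing in front of you, so let us read it as a class. Look at the ring of five reacting atoms: C8, N9 and C3 on one side, C4 and C1 on the other. Here is the reaction as drawn: `[CH2:8]=[NH+:9][CH2-:3].FC(F)C[C:1]#[CH:4]>>FC(F)C[C:1]1=[CH:4][CH2:8][NH:9][CH2:3]1`. What can you read off it? In `[CH2:8]=[NH+:9][CH2-:3]`, C8 is a methylene end joined to N9 by a double bond, N9 carries the positive formal charge, and C3, the other methylene end, carries the negative one. In `[CH:4]#[C:1]CC(F)F`, C1 and C4 share a triple bond; C4 is the terminal carbon with its hydrogen, and C1 bears a methylene linked to a difluoromethyl group. Now look at `FC(F)C[C:1]1=[CH:4][CH2:8][NH:9][CH2:3]1`, where you count a five-membered ring. The two bonds that form are C8-C4 and C3-C1. C8-N9 is drawn double on the left and single on the right, and C4-C1 is drawn triple on the left and double on the right. In the product, N9 stands between C3 and C8, and C1 and C4 are the neighbours that complete the ring.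

The step drawn here, read from left to right, is a 1,3-dipolar cycloaddition of an azomethine ylide to an alkyne.

The drawing leaves you with three things to find out: where the transition state lies, how high it stands, and whether the two new bonds change together or one after the other. For the energies, unless the sentence names something else, read every energy as electronic energy at B3LYP-D3(BJ)/def2-SVP in the gas phase and every barrier as measured from the complex of the two partners. For the bonds, by bond order is meant the Wiberg bond order in the IAO basis, by charge the IAO charge.

Now walk the path with me from the reactant end. For C8-C4 and C3-C1, the calculation finds that 2% of the way along the stretch of the path in which the bonds change, the electronic energy at B3LYP-D3(BJ)/def2-SVP in the gas phase lies 1.5 kcal/mol above the complex of the two partners; C8-C4 measures 2.79 Å (bond order 0.08), C3-C1 measures 2.78 Å (0.08).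

Where does the transition state lie on this stretch? The transition state lies at 25% of the stretch of the path in which the bonds change. And how high is it? The calculation puts the climb at a 2.8 kcal/mol barrier at B3LYP-D3(BJ)/def2-SVP in the gas phase, in electronic energy, above the complex of the two partners. Beside it stands a 3.7 kcal/mol barrier at ωB97M-V/def2-TZVP//B3LYP-D3(BJ)/def2-SVP in the gas phase, in electronic energy, above the complex of the two partners.

How far have the two forming bonds come at that saddle point? At the transition state the two forming bonds stand, on average, at 17% of their change in bond order; under 40% counts as early and over 60% as late, so it is early; the per cent of the stretch measures something else, the place on the way. Which of C8-C4 and C3-C1 has come further there? C8-C4 and C3-C1 are about equally far along at the transition state. Do the two change together or one after the other? Along the path C8-C4 and C3-C1 change together. Where does each reach the middle of its change? C8-C4 has made half of its change by 50% of the stretch of the path in which the bonds change, and C3-C1 has made half of its change by 51% of that stretch.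

Stay with C8-C4 and C3-C1 for the next stop, where the computed path has it that 99% of the way along the stretch of the path in which the bonds change, the electronic energy at B3LYP-D3(BJ)/def2-SVP in the gas phase lies 65.2 kcal/mol below the complex of the two partners; C8-C4 measures 1.62 Å (bond order 0.97), C3-C1 measures 1.62 Å (0.95).

The path goes on beyond the point at 99% of that stretch: the energy there is still 14.7 kcal/mol above the minimum at the product end of the path. Over the whole path the calculation gives a reaction energy of -79.9 kcal/mol at B3LYP-D3(BJ)/def2-SVP in the gas phase, in electronic energy, between the minima at the two ends of the path.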